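`C[C:9](C)=[N+:7](c1ccc(Cl)cc1)[BH3-:6]>>C[CH:9](C)[N:7](c1ccc(Cl)cc1)[BH2:6]`

`C[C:9](C)=[N+:7](Cc1ccccc1)[BH3-:6]>>C[CH:9](C)[N:7](Cc1ccccc1)[BH2:6]`

The pair shown is made of two reactions of a single class: each time, from left to right as drawn, a hydride shift from boron to carbon in the Lewis adduct of a borane and an imine.

Single change between the two: the group on N7, a 4-chlorophenyl ring in the 4-chlorophenyl member, a benzyl group in the benzyl member. The rest goes for both members. Left-hand side: one molecule, with B6 bearing three hydrogens, H6 among them, and bonded to N7; N7 is double-bonded to C9, and C9 bears two methyl groups. Formal charges as drawn: minus on B6, plus on N7. Right-hand side: again one molecule, now uncharged, with B6 bearing two hydrogens and C9 bearing the former H6 and the two methyl groups, an isopropyl group on N7. New on the right: H6-C9 forms. Gone from the right: B6-H6 breaks. C9-N7 drops to a single bond. Now the place of the group. It stands on N7 on both sides, and N7 is an atom whose bonds change. In the 4-chlorophenyl member a ring carbon is bonded straight to N7, and the chlorine stands on the carbon opposite it in the six-membered ring. In the benzyl member a methylene carbon is bonded to N7, and the phenyl ring stands on that methylene carbon, one atom off N7.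

Two reaction energies within 1.0 kcal/mol of each other are too close to call; otherwise the more negative one is named as the lower; the reaction energies compared are electronic ones, for the gas phase; for both members the reaction energy is taken between the reactant and the product, each at its lowest located minimum, right-hand side less left-hand side; the four numbers rest on the structures optimised at B3LYP-D3(BJ)/def2-SVP.

At B3LYP/def2-SVP the reaction energy of the 4-chlorophenyl member is -24.0 kcal/mol and that of the benzyl member -23.6 kcal/mol, 0.4 kcal/mol from each other: no lower member is named.

The 4-chlorophenyl member has a reaction energy of -24.3 kcal/mol at B3LYP-D3(BJ)/def2-SVP, the benzyl member one of -23.1 kcal/mol, so that the 4-chlorophenyl member lies 1.2 kcal/mol lower.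

Run the benzyl member's reaction forwards and the 4-chlorophenyl member's backwards, on paper: the energy of that exchange is the benzyl member's reaction energy less the 4-chlorophenyl member's.

From B3LYP/def2-SVP to B3LYP-D3(BJ)/def2-SVP, -0.3 kcal/mol is the shift of the 4-chlorophenyl member's reaction energy and +0.5 kcal/mol that of the benzyl member's; with its sign, the difference is +0.4 kcal/mol before and +1.2 kcal/mol after the change, 0.8 kcal/mol apart.

For this class the count runs over 130 pairs, which draw on 95 reactions: this change of level shifts a reaction energy by 0.3 kcal/mol and the difference within a pair by 0.2 kcal/mol, median sizes; in eight pairs out of ten the difference changes by at most 0.5 kcal/mol; a lower member is named at B3LYP/def2-SVP in 83 pairs; at B3LYP-D3(BJ)/def2-SVP that member stays lower in 78, gives way in none, and the call is too close in 5; this pair is one of the pairs counted for the class.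

If a pair is a new one of this class, take the difference at B3LYP-D3(BJ)/def2-SVP to be its value at B3LYP/def2-SVP: within 0.5 kcal/mol of that value eight times out of ten; the lower member stays the lower in 78 of 83 pairs that can be ranked; one reaction energy alone shifts by 0.3 kcal/mol in the median, more than the 0.2 kcal/mol of a difference but short of double; whether either level is right in itself, these counts do not say.

For this pair the rule is off by 0.8 kcal/mol, a miss outside the 0.5 kcal/mol that covers eight pairs in ten; at B3LYP/def2-SVP no lower member can be named, while at B3LYP-D3(BJ)/def2-SVP the 4-chlorophenyl member lies lower.

How often such an estimate holds was counted on some computed cases of the class; for further cases it may hold less often.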